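Which bonds form and which break in each of two reactions? The first reaction is `C[NH:5][NH:9][CH:11](O)[CH2:14]C>>C/[N:5]=[NH+:9]/[CH-:11]O.C[CH3:14]`, and the second reaction is `CC(N)[CH:8]1[CH2:13][CH:4]1[N:3]=[C:2]=N>>CC(N)[CH:8]=[CH2:13].[H]/N=[c:2]1\[n:3][cH:4]1`. Each drawing has one bond that forms and two that break. In the open-chain drawing, C14-H5 forms, while C11-C14 and N5-H5 break. In the drawing with the ring, C2-C4 forms, while C4-C8 and C4-C13 break.

Take the open chain atom by atom. Its reactant is a substituted hydrazine: two nitrogen atoms joined by a single bond, each carrying one hydrogen. N5 bears a methyl group and the hydrogen H5. N9 bears its own hydrogen and the carbon C11. That carbon holds a hydroxyl group, one hydrogen and an ethyl group, and the methylene carbon of the ethyl group is C14. C11 has two heteroatoms on it, the nitrogen N9 and the hydroxyl oxygen, and its one carbon neighbour is C14. Walking along the chain from N5, one passes N9, then C11, and then arrives at C14, so the hydrogen H5 and the carbon that receives it start at opposite ends of a run of four atoms.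

The labels describe an exchange of partners. H5 leaves N5 and ends on C14, and C14 parts from C11. C14 comes in as a methylene carbon with two hydrogens and goes out as a methyl carbon with three, H5 among them. Its methyl neighbour stays on it, so the ethyl group departs as ethane, a molecule that was nowhere in the reactant. The other product keeps the methyl group, both nitrogen atoms, C11 and the hydroxyl group. Its two nitrogen atoms are drawn with a double bond between them, where the reactant had a single one. N5 has no hydrogen left. N9 keeps its hydrogen and is drawn with a positive formal charge. C11 keeps its hydrogen and its hydroxyl group and is drawn with a negative formal charge. These formal charges are new: the reactant is drawn with none.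

The second reaction starts from a different sort of molecule. Its reactant is built on a three-membered carbon ring, a cyclopropane. The ring atoms are C4, C8 and C13. C13 is a methylene carbon. C8 bears one hydrogen and a side chain: a carbon that holds a methyl group, an amino group and a hydrogen. C4 bears one hydrogen and a carbodiimide group, a run of three atoms with N3 on the ring carbon, C2 in the centre and an outer nitrogen with one hydrogen at the end. C2 has double bonds to both of its nitrogen neighbours.

C4-C8 and C4-C13 are the two ring bonds at C4, and both break, which opens the ring and takes C4 out of it. C8 and C13 remain bonded to each other, and C8-C13 rises to a double bond. That pair of carbons leaves as an alkene: C13 is its methylene end, and C8 keeps its hydrogen and its side chain with the amino group, which the step leaves untouched. C4 itself stays on N3, keeps its hydrogen and acquires a partner it did not have in the reactant: C2-C4 forms. The product from the carbodiimide end has a three-membered ring again, made of two carbon atoms and one nitrogen atom. The outer nitrogen, with its hydrogen, stays attached to C2 outside the new ring. One three-membered ring gives way to another, and an alkene appears that was not there at the start.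

Read side by side, the two drawings share a shape of change: in each, one atom trades its partners. A hydrogen passes from nitrogen to carbon in the first reaction, and a ring carbon passes to the carbodiimide carbon in the second. They part in much else. The first reactant holds four carbon atoms, two nitrogen atoms, one oxygen atom and no ring; the second holds six carbon atoms, three nitrogen atoms, no oxygen and one ring. The products of the first reaction carry formal charges, those of the second carry none, and the second reaction alone builds a new ring. Set beside each other as drawn, one or more of the bonds that form or break in the first reaction end at a hydrogen atom, in the second reaction none does; both start from one molecule and end as more than one.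

The level is ωB97M-V/def2-TZVP on geometries from B3LYP-D3(BJ)/def2-SVP in the gas phase throughout; each barrier is counted from the minimum at the reactant end of the path. Zero-point and thermal terms come from a frequency calculation at B3LYP-D3(BJ)/def2-SVP, at 298.15 K. From electronic energy to free energy, the first reaction's barrier in kcal/mol reads 71.3 (electronic energy), 66.2 (zero-point energy added), 66.4 (enthalpy), 66.0 (free energy, harmonic, 1 atm), 66.0 (free energy, low modes after Grimme, 1 M). For the second reaction, in kcal/mol: 67.5 in electronic energy, 65.6 with zero-point energy, 65.5 as an enthalpy, 66.3 as a free energy (harmonic, 1 atm), 65.9 as a free energy (low modes after Grimme, 1 M). A move of the standard state from 1 atm to 1 M changes neither free-energy barrier: one species goes in and one saddle point comes out in each reaction. The low modes' treatment after Grimme moves the first reaction's barrier by 0.0 and the second's by -0.4 kcal/mol in the last step, apart from the standard state.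

The first reaction's barrier is the higher by 3.8 kcal/mol in electronic energy; in free energy (low modes after Grimme, 1 M) no more than 1.0 kcal/mol lies between the two. Zero-point energy gives -3.2, the step to enthalpy +0.3, the step to free energy -1.2 and the last step +0.4 kcal/mol to the first reaction's barrier less the second's: in sum -3.7 kcal/mol, from +3.8 kcal/mol in electronic energy to +0.1 kcal/mol in free energy (low modes after Grimme, 1 M); a plus raises the first reaction's barrier against the second's. No other step moves the gap as far as zero-point energy does; among pairs of this kind computed alike in which one step leads at all, it is that step in 81 of every 100. With zero-point energy the first reaction's barrier changes by -5.1 and the second reaction's by -1.9 kcal/mol: the lower step, by 3.2 kcal/mol, is the first reaction's.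

N5-H5 sits on the methyl-bearing nitrogen of the hydrazine unit, two bonds along the chain from C11. In the calculation, the first reaction has twelve modes above 2,500 cm-1 in the reactant and eleven at the saddle point; the second has eleven and eleven; in both the first count equals the number of bonds to hydrogen atoms; in the first reaction one bond to hydrogen breaks, N5-H5, and one such mode is missing at the saddle point; in the second reaction none breaks and none is missing. With the bends of the same hydrogens among everything else, of the two zero-point steps the modes above 2,500 cm-1 give -5.0 in the first reaction and 0.0 kcal/mol in the second, 5.0 kcal/mol apart, the lower in the first reaction; all other modes together give -0.1 in the first and -1.9 kcal/mol in the second. Over the two drawn reactions, with their one named hydrogen on the move, in this pair, as in 82 of 100 of its kind, the lower zero-point step is that of the reaction with a hydrogen among the atoms whose bonds form or break. The modes above 2,500 cm-1 are the stretches of the bonds to hydrogen; in the first reaction the hydrogen whose bond breaks has no such stretch at the saddle point, and that stretch's zero-point energy comes off the barrier; of the 5.0 kcal/mol that the modes above 2,500 cm-1 put between the two barriers, all other modes together take back 1.8 kcal/mol.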